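Question: for the ring contraction `C[C:5]1=[C:7](O)N[CH2:8][C:3]1=[O:1]>>C[C:5](=[C:3]=[O:1])[C:7]1(O)N[CH2:8]1`, how does the barrier move when the level of theory is changed while the geometries stay as they were optimised?

Answer. The bonds change within a ring of four atoms at the saddle point, made up of C8, C3, C5 and C7. The reactant `C[C:5]1=[C:7](O)N[CH2:8][C:3]1=[O:1]` is a five-membered ring in which the methylene carbon C8 is bonded to the nitrogen on one side and to the carbonyl carbon C3 on the other. C3 carries O1 and is joined to C5, which bears the methyl group. C5 is drawn with a double bond to C7, and C7 carries the hydroxyl group and the nitrogen. In the product `C[C:5](=[C:3]=[O:1])[C:7]1(O)N[CH2:8]1` the methylene carbon has changed partners. C8-C3 breaks. C8-C7 forms, and with it a three-membered ring of C7, the nitrogen and C8 closes. C7-C5 drops to a single bond. C3-C5 rises to a double bond, so that C3 now stands between two double bonds, one to C5 and one to O1, outside any ring. The methylene group thus migrates from one end of the three-carbon chain to the other.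

The saddle point and the minima on both sides of it were optimised at one level; every other level enters as a single point on those geometries. As for conventions, the level is B3LYP-D3(BJ)/def2-SVP in the gas phase and the energies are given in electronic energy, unless something else is named; a barrier is counted from the minimum at the reactant end of the path.

What is open can be put as questions. How high is the climb to this saddle point? By how much does the number move when the dispersion term is taken away? What does each of the two levels with the other basis set do to it?

The shifts come before the barriers themselves. For the dispersion term the calculation gives a plain answer: at B3LYP-D3(BJ)/def2-SVP, in electronic energy, the D3(BJ) dispersion term moves the barrier, counted from the minimum at the reactant end of the path, by 0.4 kcal/mol, which counts as about the same. For the next level the calculation shows that going from B3LYP-D3(BJ)/def2-SVP to M06-2X/def2-TZVP//B3LYP-D3(BJ)/def2-SVP, in electronic energy in the gas phase, lowers the barrier, counted from the minimum at the reactant end of the path, by 1.2 kcal/mol. For the remaining level it shows that going from B3LYP-D3(BJ)/def2-SVP to ωB97M-V/def2-TZVP//B3LYP-D3(BJ)/def2-SVP, in electronic energy in the gas phase, moves the barrier, counted from the minimum at the reactant end of the path, by 0.8 kcal/mol, which counts as about the same.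

Now the barriers, in the same order of levels. According to the calculation, on the geometries optimised at B3LYP-D3(BJ)/def2-SVP, the saddle point's and those of the minima on both sides, the barrier in electronic energy above the minimum at the reactant end of the path in the gas phase comes to 80.7 kcal/mol at B3LYP-D3(BJ)/def2-SVP, 80.3 kcal/mol at B3LYP/def2-SVP, 79.5 kcal/mol at M06-2X/def2-TZVP and 79.9 kcal/mol at ωB97M-V/def2-TZVP.

The reaction energies are taken in that order too. At the level of the geometries the calculation gives a reaction energy of 50.0 kcal/mol in electronic energy between the minima at the two ends of the path at B3LYP-D3(BJ)/def2-SVP in the gas phase. Leaving out the dispersion term gives a reaction energy of 49.4 kcal/mol in electronic energy between the minima at the two ends of the path at B3LYP/def2-SVP//B3LYP-D3(BJ)/def2-SVP in the gas phase. The third level yields a reaction energy of 43.4 kcal/mol in electronic energy between the minima at the two ends of the path at M06-2X/def2-TZVP//B3LYP-D3(BJ)/def2-SVP in the gas phase. The fourth yields a reaction energy of 45.6 kcal/mol in electronic energy between the minima at the two ends of the path at ωB97M-V/def2-TZVP//B3LYP-D3(BJ)/def2-SVP in the gas phase.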